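I begin with the bonds that change, read straight from the drawing: `CO[C@H:7]1[C:2](=O)[CH:8]=[C:1]1c1ccncc1>>CO/[CH:7]=[C:1](/c1ccncc1)[CH:8]=[C:2]=O`. C2-C7 breaks. C2-C8 rises to a double bond. C1-C7 rises to a double bond. C8-C1 drops to a single bond. C7 carries the methoxy group, C1 carries the pyridine ring, and C2 keeps its oxygen. The four-membered ring of the reactant opens.

As drawn, from left to right, this step is an electrocyclic ring opening of a cyclobutenone to a vinylketene.

Now my questions. How high is the climb to the saddle point? When I say "the barrier", which number do I mean? Which kind of energy stands behind it, and which level of theory?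

I fix my reference before I quote anything: what follows is electronic energy at ωB97M-V/def2-TZVP on geometries from B3LYP-D3(BJ)/def2-SVP in the gas phase, with each barrier counted from the reactant at its lowest located minimum, wherever nothing else is named. The step has a barrier that comes to 37.0 kcal/mol in electronic energy above the reactant at its lowest located minimum at ωB97M-V/def2-TZVP//B3LYP-D3(BJ)/def2-SVP in the gas phase.

That is the bare electronic energy, so I go on to the other kinds, one at a time. With the zero-point term in, I arrive at a barrier that comes to 35.1 kcal/mol in electronic energy with zero-point energy above the reactant at its lowest located minimum at ωB97M-V/def2-TZVP//B3LYP-D3(BJ)/def2-SVP in the gas phase.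

The enthalpy of activation is the enthalpy of the saddle point minus that of the reactant, with vibrational and thermal terms counted in at both points. Here the step shows a barrier that comes to 35.1 kcal/mol in enthalpy above the reactant at its lowest located minimum at ωB97M-V/def2-TZVP//B3LYP-D3(BJ)/def2-SVP in the gas phase.

I move on to free energy. The step has a barrier that comes to 35.1 kcal/mol in free energy (harmonic, 1 atm) above the reactant at its lowest located minimum at ωB97M-V/def2-TZVP//B3LYP-D3(BJ)/def2-SVP in the gas phase. I switch the treatment of the low modes and write down a barrier that comes to 35.1 kcal/mol in free energy (low modes after Grimme, 1 atm) above the reactant at its lowest located minimum at ωB97M-V/def2-TZVP//B3LYP-D3(BJ)/def2-SVP in the gas phase. I go back to harmonic modes and change the standard state, which brings me to a barrier that comes to 35.1 kcal/mol in free energy (harmonic, 1 M) above the reactant at its lowest located minimum at ωB97M-V/def2-TZVP//B3LYP-D3(BJ)/def2-SVP in the gas phase. I make both changes at once and reach a barrier that comes to 35.1 kcal/mol in free energy (low modes after Grimme, 1 M) above the reactant at its lowest located minimum at ωB97M-V/def2-TZVP//B3LYP-D3(BJ)/def2-SVP in the gas phase.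

I check the level that produced the geometries as well. At B3LYP-D3(BJ)/def2-SVP in the gas phase, free energy (low modes after Grimme, 1 M) in place of electronic energy lowers the barrier, counted from the reactant at its lowest located minimum, by 1.9 kcal/mol.

Now I hold the structures still and change the method. Level after level on the same structures (the saddle point and the minima on both sides, from B3LYP-D3(BJ)/def2-SVP), the barrier in electronic energy above the reactant at its lowest located minimum in the gas phase reads 32.7 kcal/mol at B3LYP-D3(BJ)/def2-SVP, 35.4 kcal/mol at PBE0-D3(BJ)/def2-SVP, 34.1 kcal/mol at PBE0-D3(BJ)/def2-TZVP, 37.0 kcal/mol at ωB97X-D/def2-TZVP and 37.0 kcal/mol at ωB97M-V/def2-TZVP.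

I take the shifts one by one, and I start with this one. Set against B3LYP-D3(BJ)/def2-SVP, PBE0-D3(BJ)/def2-SVP//B3LYP-D3(BJ)/def2-SVP raises the barrier, counted from the reactant at its lowest located minimum, by 2.7 kcal/mol; both barriers are in electronic energy in the gas phase.

Next I keep the functional and change the basis set. Set against B3LYP-D3(BJ)/def2-SVP, PBE0-D3(BJ)/def2-TZVP//B3LYP-D3(BJ)/def2-SVP raises the barrier, counted from the reactant at its lowest located minimum, by 1.4 kcal/mol; both barriers are in electronic energy in the gas phase.

One shift remains. Set against B3LYP-D3(BJ)/def2-SVP, ωB97X-D/def2-TZVP//B3LYP-D3(BJ)/def2-SVP raises the barrier, counted from the reactant at its lowest located minimum, by 4.3 kcal/mol; both barriers are in electronic energy in the gas phase.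

Where does the step lead? The path has a -0.2 kcal/mol reaction energy in electronic energy between the minima at the two ends of the path at B3LYP-D3(BJ)/def2-SVP in the gas phase. The step shows a 1.9 kcal/mol reaction energy in electronic energy between the minima at the two ends of the path at ωB97M-V/def2-TZVP//B3LYP-D3(BJ)/def2-SVP in the gas phase. A path's ends need not be the lowest conformers: between the lowest located minima of the two sides, ωB97M-V/def2-TZVP gives an electronic reaction energy of -3.2 kcal/mol, so the reaction as a whole is downhill.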